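Start with what you can read off the drawings. Here is the bromo member, `O=[C:4]=[C:1](Br)Br.C[C:9]#[CH:8]>>C[C:9]1=[CH:8][C:1](Br)(Br)[C:4]1=O`, and here is the acetoxymethyl member, `CC(=O)OC[C:1](COC(C)=O)=[C:4]=O.C[C:9]#[CH:8]>>CC(=O)OC[C:1]1(COC(C)=O)[C:4](=O)[C:9](C)=[CH:8]1`. What do you see on the reacting atoms? C1 carries two bromine atoms in one member and two acetoxymethyl groups in the other. C4 carries its oxygen in both, and the partner is propyne in both, with the methyl group on C9 and a hydrogen on C8. Which bonds must change? C1-C8 forms, C4-C9 forms, C1-C4 drops to a single bond, and C8-C9 drops from a triple to a double bond. Each product holds a four-membered ring. So where does the change sit? Directly on C1, an atom that gains a bond.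

That leaves you with some open questions. How high is each barrier? How far has each new bond come at the transition state? What charge sits on C1 there? And where does each step end?

Begin with the barrier. What follows is electronic energy at ωB97M-V/def2-TZVP on geometries from B3LYP-D3(BJ)/def2-SVP in the gas phase wherever nothing else is named, with each barrier counted from the separated molecules. Setting the two members side by side, going from the bromo member to the acetoxymethyl member raises the barrier in electronic energy above the separated molecules at ωB97M-V/def2-TZVP//B3LYP-D3(BJ)/def2-SVP in the gas phase by 4.6 kcal/mol, from 23.1 kcal/mol to 27.7 kcal/mol.

Now look inside each transition state, one bond at a time. The bond orders are of Wiberg's kind, in the IAO basis and the charges are IAO charges, at B3LYP-D3(BJ)/def2-SVP. Take C1-C8, the new bond at the atom that carries the varied groups: the share of its change in bond order that C1-C8 has made at the transition state of the acetoxymethyl member, 25%, is larger than that at the transition state of the bromo member, 18%. How does that bond stand against C4-C9 within each member? At the transition state of the bromo member, C4-C9 is further along than C1-C8, and C4-C9 is further along than C1-C8 at the transition state of the acetoxymethyl member. And what of the share of C4-C9 and the charges on the two alkyne carbons? The two members are about the same in the share of its change in bond order that C4-C9 has made, the charge on C9 and the charge on C8, all at the transition state.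

Your eye goes next to C1 itself, where the charge on C1 at the transition state of the acetoxymethyl member, -0.13 e, is more positive than that at the transition state of the bromo member, -0.30 e. Next door at C4, the charge on C4 at the transition state of the bromo member, 0.31 e, is more negative than that at the transition state of the acetoxymethyl member, 0.34 e.

Where does each step end, once the four-membered ring has closed? The reaction energy in electronic energy between the separate, relaxed molecules of the two sides at ωB97M-V/def2-TZVP//B3LYP-D3(BJ)/def2-SVP in the gas phase for the bromo member, -52.1 kcal/mol, is lower than that for the acetoxymethyl member, -42.1 kcal/mol. Now step back to the barriers again, where the barrier in electronic energy above the separated molecules at B3LYP-D3(BJ)/def2-SVP in the gas phase for the bromo member, 16.8 kcal/mol, is lower than that for the acetoxymethyl member, 21.1 kcal/mol.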